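In the step `O=C(C(F)(F)F)[C:1]#[N+:3][S-:7].CC[C:4](C1CC1)=[O:6]>>CC[C@:4]1(C2CC2)[S:7][N:3]=[C:1](C(=O)C(F)(F)F)[O:6]1`, C1 bears a carbonyl group that carries a trifluoromethyl group, while C4 bears an ethyl group and a cyclopropyl ring. Partner A is `O=C([C:1]#[N+:3][S-:7])C(F)(F)F`, which bears C1, N3 and S7, and partner B is `CC[C:4](=[O:6])C1CC1`, which bears C4 and O6. As drawn, from left to right, this step is a 1,3-dipolar cycloaddition of a nitrile sulfide to a carbonyl group. C1 is triply bonded to N3, which carries a positive formal charge, and S7, bound to N3, carries a negative one. C1 and S7 are the two ends of the three-atom chain in partner A, and C4 and O6 are the two atoms of the carbonyl group in partner B. C1-O6 and S7-C4 are the two bonds that form. In the product, C1-N3 drops to a double bond and O6-C4 drops to a single bond. The product holds a five-membered ring.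

The drawn structures leave several matters open. How far have the forming bonds come at the saddle point? Which partner gives up charge there? What does it cost to bend each partner into shape? How high is the barrier, and where does the step end?

The optimised saddle point has lengths of 1.86 Å for C1-O6 and 2.79 Å for S7-C4 at the transition state, and it carries a single imaginary frequency of 371i cm-1. The path then reaches C1-O6 measuring 1.36 Å at the product end of the path and S7-C4 measuring 1.91 Å. The bond orders are of Wiberg's kind, in the IAO basis and the charges are IAO charges, at B3LYP-D3(BJ)/def2-SVP. The two new bonds stand at the saddle point as follows: the bond order of C1-O6 at the transition state, 0.37, is larger than that of S7-C4, 0.23. In terms of progress, C1-O6 has made 36% of its change in bond order at the transition state, and S7-C4 has made 26% of its change in bond order. The multiple bonds of the two partners show a bond order of 2.06 for C1-N3 and a bond order of 1.49 for O6-C4. On average the two forming bonds stand at 31% of their change in bond order, and this is an early transition state. The path has a single stage.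

Charge moves between the partners at this point: partner B has given up 0.06 e of charge at the transition state, and partner A has taken up 0.06 e of charge at the transition state.

The energies come next. Barriers are counted from the complex of the two partners; unless something else is named they are given in free energy (harmonic, 1 atm), in the gas phase, at ωB97M-V/def2-TZVP//B3LYP-D3(BJ)/def2-SVP. The calculation assigns the step a barrier in free energy (harmonic, 1 atm) above the complex of the two partners at ωB97M-V/def2-TZVP//B3LYP-D3(BJ)/def2-SVP in the gas phase that comes to 18.7 kcal/mol. Bending each partner into shape has its own price: the electronic distortion energy of partner B at B3LYP-D3(BJ)/def2-SVP in the gas phase, 5.4 kcal/mol, is smaller than that of partner A, 19.4 kcal/mol. Set against that cost is an electronic interaction energy of -22.3 kcal/mol between the two distorted partners at the transition state at B3LYP-D3(BJ)/def2-SVP in the gas phase. The path closes with a reaction energy in free energy (harmonic, 1 atm) between the minima at the two ends of the path at ωB97M-V/def2-TZVP//B3LYP-D3(BJ)/def2-SVP in the gas phase that comes to -23.8 kcal/mol.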